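`CC(=O)[N-:6]/[N+:2](C)=[N:9]/C.CO[CH:8]=[CH2:5]>>CO[C@@H:8]1[N:6](C(C)=O)[N:2](C)[N:9](C)[CH2:5]1`

`CC(=O)[N-:6]/[N+:2](C)=[N:9]/C.C[CH:8]=[CH2:5]>>CC(=O)[N:6]1[N:2](C)[N:9](C)[CH2:5][C@@H:8]1C`

One class holds both reactions shown: taken from left to right as drawn, either one is a 1,3-dipolar cycloaddition of an azimine to an alkene.

The methoxy member and the methyl member have the same azimine on the left-hand side: three nitrogen atoms in a row, N6, N2 and N9. N6 carries the acetyl group and a negative formal charge, N2 carries a methyl group and a positive formal charge, and N9 carries a methyl group and is drawn with a double bond to N2. Beside the azimine stands an alkene with a double bond between C5 and C8, where C5 is a methylene end. The right-hand side of each member is a single molecule, a five-membered ring of N6, N2, N9, C5 and C8. Two bonds are new on that side: N9-C5 and N6-C8. N9-N2 drops to a single bond, and C5-C8 drops to a single bond. The formal charges on N6 and N2 are gone. The one group that is changed sits on C8: a methoxy group, joined through its oxygen, in the methoxy member, and a methyl group in the methyl member. On the left-hand side it stands on an alkene carbon, and on the right-hand side on the ring carbon bonded to N6. On both sides it is attached directly to an atom whose bonds change.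

What is compared throughout is the electronic reaction energy at B3LYP-D3(BJ)/def2-SVP; right-hand side less left-hand side, taken between the separate, relaxed molecules of the two sides: that is either member's reaction energy; lower means further towards the negative; at 1.0 kcal/mol or less apart, two reaction energies are too close to call; reactants and products keep their gas-phase structures, and the solvent model is applied to these in a single-point calculation.

In the gas phase the reaction energy of the methoxy member is -50.4 kcal/mol and that of the methyl member -50.4 kcal/mol, one and the same value to the tenth: no lower member is named.

The reaction energies in a conductor-like polarizable continuum model of acetonitrile are -44.0 kcal/mol (the methoxy member) and -45.4 kcal/mol (the methyl member); the two differ by 1.4 kcal/mol, with the methyl member the lower.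

Subtracting the methoxy member's reaction energy from the methyl member's gives the energy of a formal exchange: the methyl member's reaction forwards, the methoxy member's backwards.

The methoxy member's reaction energy shifts by +6.4 kcal/mol between the gas phase and the conductor-like model of acetonitrile; the methyl member's shifts by +5.0 kcal/mol; that takes the difference from 0.0 kcal/mol to -1.4 kcal/mol: a change of 1.4 kcal/mol.

For 289 counted pairs from 214 reactions of the class, a reaction energy shifts by 6.1 kcal/mol in the median, a difference by 1.0 kcal/mol (sizes only); eight in ten differences change by 1.7 kcal/mol at most; for the 224 pairs that can be ranked in the gas phase, the ranking in the conductor-like model of acetonitrile is the same in 193, reversed in 1 and too close to call in 30; this pair is one of the pairs counted for the class.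

On a further pair from this class, take the difference in the conductor-like model of acetonitrile to be its value in the gas phase: within 1.7 kcal/mol of that value eight times out of ten; in 193 of the 224 ranked pairs the lower member stays the same; for a single reaction energy the median shift is 6.1 kcal/mol: at least twice a difference's 1.0 kcal/mol; agreement between the two settings is counted; the accuracy of the continuum model is a separate matter.

In this pair the difference changes by 1.4 kcal/mol, within the rule's 1.7 kcal/mol; and a ranking is possible in the conductor-like model of acetonitrile (the methyl member lower) but not in the gas phase.

How often such an estimate holds was counted on some computed cases of the class; for further cases it may hold less often.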